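Bonds to make in `[N-:5]=[N+:9]=[O:8].COC(=O)[CH:7]=[C:3](C)C>>COC(=O)[C@H:7]1[O:8][N:9]=[N:5][C:3]1(C)C`: O8-C7 and N5-C3. The step drawn here, read from left to right, is a 1,3-dipolar cycloaddition of nitrous oxide to an alkene. No bond breaks outright. C7-C3 drops to a single bond, and so does O8-N9. Nitrous oxide, `[N-:5]=[N+:9]=[O:8]`, is the three-atom partner: O8 stands at one end, bonded only to N9, the atom with the formal positive charge, and N5 at the other end carries the formal negative charge. The alkene is `COC(=O)[CH:7]=[C:3](C)C`, a methyl ester whose double bond runs from C7 to C3. C7 holds the ester group and one hydrogen; C3 holds two methyl groups. New in `COC(=O)[C@H:7]1[O:8][N:9]=[N:5][C:3]1(C)C` is a five-membered ring of C7, O8, N9, N5 and C3, and the formal charges are gone: C7 now bears O8 beside the ester group and its hydrogen, and is a stereocentre as drawn, while C3 now bears N5 beside its two methyl groups. On geometries from B3LYP-D3(BJ)/def2-SVP throughout: electronic energies in the gas phase, with barriers from the separated molecules. This step's barrier is 27.3 kcal/mol at B3LYP-D3(BJ)/def2-SVP and 30.9 kcal/mol at B3LYP-D3(BJ)/def2-TZVP: it moves by +3.6 kcal/mol. In its class 284 steps are computed alike, median move +3.4 kcal/mol; between +3.0 kcal/mol and +4.0 kcal/mol fall eight of ten moves: this step lies inside that span. For a next step computed alike expect the barrier at B3LYP-D3(BJ)/def2-TZVP within 0.6 kcal/mol of its barrier at B3LYP-D3(BJ)/def2-SVP plus the class's median: in eight of ten cases or more a counted step stayed within the allowance. This step's own barriers, 27.3 kcal/mol at B3LYP-D3(BJ)/def2-SVP and 30.9 kcal/mol at B3LYP-D3(BJ)/def2-TZVP, differ by 3.6 kcal/mol; the sum comes to 30.7 kcal/mol with the median, 0.2 kcal/mol away: within the allowance. This step belongs to the 284 steps counted.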